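This case concerns a single step, and what can be said about it begins with what a forecaster had in hand. It saw the structures, the bonds that change, the level and the medium. What it lacked was every number of the calculation. The reaction as drawn is `C[C:9](=[CH2:8])[C:3](F)=[CH2:6].Clc1cccc(C[CH:4]=[O:1])c1>>C[C:9]1=[C:3](F)[CH2:6][O:1][C@H:4](Cc2cccc(Cl)c2)[CH2:8]1`. The step drawn here, read from left to right, is a hetero-Diels-Alder reaction of a diene with a heterodienophile. Of the two molecules, partner A is `[CH2:8]=[C:9](C)[C:3](=[CH2:6])F`, which bears C3, C6, C8 and C9, and partner B is `[O:1]=[CH:4]Cc1cccc(Cl)c1`, which bears O1 and C4.

The drawing alone settles a good deal. C8 and C6 are the two methylene ends of partner A, C9 bears the methyl group and C3 bears the fluorine. C4 is the carbonyl carbon of partner B, O1 is its oxygen, and C4 also carries the chlorinated benzyl group. Two bonds form, C8-C4 and C6-O1. In the same step C9-C3 rises to a double bond, while C8-C9, C3-C6 and C4-O1 each drop to a single bond. The product ring holds six atoms, namely O1, C4, C8, C9, C3 and C6, and its double bond carries the methyl group and the fluorine.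

The drawing gives no energies and no distances, and here the forecast begins. The forecaster reasoned that C8-C4 should be the tighter of the two new bonds at the transition state, because it would join the electrophilic carbonyl carbon to a diene end made more nucleophilic by the methyl group on C9. C6-O1 was expected to remain the looser one, because oxygen should be the less reactive end of the carbonyl and the fluorine on C3 should leave C6 less eager to bond. The forecaster judged that the fluorine should not lower the barrier much. The forecaster argued that the barrier should reflect the intrinsic difficulty of an unactivated aldehyde meeting a modestly activated diene with no Lewis acid. The forecaster reasoned that the step should release energy, but that the gain with a carbonyl partner should be modest. It expected from this a central transition state.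

The calculation locates an endo transition state in which the reacting atoms form a ring of six. This saddle point has a single imaginary frequency of 589i cm-1, and the path runs in one stage. The optimised structure has C8-C4 at 1.96 Å at the transition state. The forecast of 2.10 Å for C8-C4 was 0.14 Å too long, which counts as a hit. The carbon-oxygen contact comes in with C6-O1 at 2.10 Å. The forecast of 2.50 Å for C6-O1 was 0.40 Å too long. For comparison, the path finishes with C8-C4 at 1.53 Å at the product end of the path and C6-O1 at 1.41 Å.

Distances give one view of this geometry, and a second comes from the electron distribution, where the bond orders are of Wiberg's kind, in the IAO basis and the charges are IAO charges, at B3LYP-D3(BJ)/def2-SVP. The new bonds stand with C8-C4 with a bond order of 0.52 at the transition state and C6-O1 with a bond order of 0.33. Counted from the reactants to the product, on average the two forming bonds stand at 42% of their change in bond order, with a synchronicity of 0.77 at the transition state. The blind forecast that the transition state would be central holds: this is a central transition state. Between the two new bonds, at the transition state, C6-O1 is less advanced than C8-C4. The imaginary mode offers a further measure: C8-C4 makes up 73% of the stretching of the two forming bonds in the imaginary mode, and C6-O1 makes up 27% of the stretching of the two forming bonds in the imaginary mode.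

The bonds already present in partner A show C9-C3 with a bond order of 1.33 at the transition state, C8-C9 with a bond order of 1.35 and C3-C6 with a bond order of 1.48. In partner B the carbonyl shows C4-O1 with a bond order of 1.42. Charge also passes between the molecules: partner A has given up 0.23 e of charge at the transition state, and partner B has taken up 0.23 e of charge at the transition state. On the orbital side, the gap from the HOMO of partner B to the LUMO of partner A at B3LYP-D3(BJ)/def2-SVP, 5.9 eV, is larger than the gap from the HOMO of partner A to the LUMO of partner B at B3LYP-D3(BJ)/def2-SVP, 5.3 eV.

That leaves the energies. Throughout, unless something else is named, an energy here is an electronic energy with zero-point energy at ωB97M-V/def2-TZVP on geometries from B3LYP-D3(BJ)/def2-SVP in the gas phase and a barrier is counted from the separated molecules. For the step as a whole the calculation gives a reaction energy of -22.9 kcal/mol at ωB97M-V/def2-TZVP//B3LYP-D3(BJ)/def2-SVP in the gas phase, in electronic energy with zero-point energy, between the separate, relaxed molecules of the two sides. The division into distortion and interaction starts from a 20.7 kcal/mol barrier at B3LYP-D3(BJ)/def2-SVP in the gas phase, in electronic energy, above the separated molecules. Its terms are these: the 26.0 kcal/mol of electronic energy to distort partner A, the 15.8 kcal/mol of electronic energy to distort partner B and the electronic interaction energy of -21.1 kcal/mol between them add up to the barrier of 20.7 kcal/mol in electronic energy above the separated molecules at B3LYP-D3(BJ)/def2-SVP in the gas phase. Of the two distortion terms, the electronic distortion energy of partner A at B3LYP-D3(BJ)/def2-SVP in the gas phase, 26.0 kcal/mol, is larger than that of partner B, 15.8 kcal/mol. In the energy convention named above, the climb to the transition state comes out as a 28.5 kcal/mol barrier at ωB97M-V/def2-TZVP//B3LYP-D3(BJ)/def2-SVP in the gas phase, in electronic energy with zero-point energy, above the separated molecules. The blind forecast of 28.0 kcal/mol for the barrier in electronic energy with zero-point energy above the separated molecules at ωB97M-V/def2-TZVP//B3LYP-D3(BJ)/def2-SVP in the gas phase was 0.5 kcal/mol too low, which counts as a hit.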